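`C[NH:3][O:4][CH:8](C)C`

I start with the atoms. N3 carries a methyl group and one hydrogen. O4 is bonded to N3 and to C8. C8 is the central carbon of an isopropyl group, with one hydrogen and two methyl groups. The step as drawn is `C[NH:3][O:4][CH:8](C)C>>C[N@@H+:3]([O-:4])[CH:8](C)C`.

I read both sides. The isopropyl group leaves O4 and ends up on N3. C8-O4 breaks. C8-N3 forms. N3 keeps its methyl group and its hydrogen, and it stays bonded to O4. On the right, N3 bears a formal plus charge and O4 a formal minus charge.

The saddle point and the minima on both sides were optimised at B3LYP-D3(BJ)/def2-SVP in gas phase. Every other level is a single point on those structures. I set down my questions now. How high is the barrier at the level of the geometry? What does each other level give for it? What is the reaction energy at each level? How far does each level stand from the level of the geometry?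

I need a convention for the energies: unless something else is named, an energy here is an electronic energy at B3LYP-D3(BJ)/def2-SVP in the gas phase, and a barrier is counted from the minimum at the reactant end of the path. The level of the geometry comes out with a 75.8 kcal/mol barrier in electronic energy above the minimum at the reactant end of the path at B3LYP-D3(BJ)/def2-SVP in the gas phase. Keeping the basis set, I arrive at a 76.8 kcal/mol barrier in electronic energy above the minimum at the reactant end of the path at B3LYP/def2-SVP//B3LYP-D3(BJ)/def2-SVP in the gas phase. With a different functional and a different basis set, I reach a 77.8 kcal/mol barrier in electronic energy above the minimum at the reactant end of the path at M06-2X/def2-TZVP//B3LYP-D3(BJ)/def2-SVP in the gas phase. A third functional on that basis set brings a 75.3 kcal/mol barrier in electronic energy above the minimum at the reactant end of the path at ωB97M-V/def2-TZVP//B3LYP-D3(BJ)/def2-SVP in the gas phase.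

Now the other end of the path, with its two formal charges. The level of the geometry comes out with a reaction energy of 16.8 kcal/mol in electronic energy between the minima at the two ends of the path at B3LYP-D3(BJ)/def2-SVP in the gas phase. Keeping the basis set, I arrive at a reaction energy of 18.9 kcal/mol in electronic energy between the minima at the two ends of the path at B3LYP/def2-SVP//B3LYP-D3(BJ)/def2-SVP in the gas phase. The next entry on my list is a reaction energy of 13.7 kcal/mol in electronic energy between the minima at the two ends of the path at M06-2X/def2-TZVP//B3LYP-D3(BJ)/def2-SVP in the gas phase. The final entry is a reaction energy of 14.4 kcal/mol in electronic energy between the minima at the two ends of the path at ωB97M-V/def2-TZVP//B3LYP-D3(BJ)/def2-SVP in the gas phase.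

I return to the barrier and take the shifts in the same order. In electronic energy in the gas phase, the change from B3LYP-D3(BJ)/def2-SVP to B3LYP/def2-SVP//B3LYP-D3(BJ)/def2-SVP raises the barrier, counted from the minimum at the reactant end of the path, by 1.1 kcal/mol. Then I turn to the second single point: in electronic energy in the gas phase, the change from B3LYP-D3(BJ)/def2-SVP to M06-2X/def2-TZVP//B3LYP-D3(BJ)/def2-SVP raises the barrier, counted from the minimum at the reactant end of the path, by 2.0 kcal/mol. Finally, in electronic energy in the gas phase, the change from B3LYP-D3(BJ)/def2-SVP to ωB97M-V/def2-TZVP//B3LYP-D3(BJ)/def2-SVP moves the barrier, counted from the minimum at the reactant end of the path, by 0.4 kcal/mol, which counts as about the same.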